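Look at the two reactants with me, `C[C:4](C)=[CH:5]N` and `N[CH:8]=[O:3]`, and at the product `C[C:4]1(C)[C@H:8](N)[O:3][C@H:5]1N`. On seeing them, the forecaster thought at once of the amino group next to C5. The forecaster reasoned that this group would push electron density onto C4, the carbon that carries the two methyl groups. It reasoned that C4 should therefore be the attacking atom and that C8 should be the atom attacked. From this the forecaster expected C4-C8 to be the more compact of the two contacts at the saddle point, and it expected C5-O3 to be somewhat longer.

What did that mean for the height of the barrier? The forecaster argued that closing four atoms into a ring would give a poor orbital match, so the climb should be costly. The forecaster thought the amide carbonyl would be a reluctant partner for attack. It also expected the two methyl groups on C4 to get in the way of that attack. And the position of the saddle point? The forecaster pictured a product that would have given up the conjugation of both reactants, and it expected a product-like, late transition state.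

Before any number, read the change off the drawings yourself. C4-C8 forms and C5-O3 forms. C4-C5 drops to a single bond, and C8-O3 drops to a single bond. The product is one molecule, a ring with one oxygen atom and an amino group on each of the carbon atoms beside that oxygen.

Bond orders (Wiberg, IAO basis) and IAO charges are ours, at B3LYP-D3(BJ)/def2-SVP on the geometries of the RGD1 data set. The saddle point and the energies are that set's own: electronic energies at B3LYP-D3/TZVP in the gas phase, each side as the set optimised it, each molecule on its own. The set assigned the saddle point to this reaction with a trained classifier, and it reports no path followed from it at a DFT level.

Now to the geometry, where the reacting atoms form a ring of four atoms. How close have C4 and C8 come? The optimised saddle point shows a C4-C8 distance of 1.76 Å at the transition state. On that contact: the forecast of 2.05 Å for C4-C8 is 0.29 Å longer than the calculated value. And the other pair of atoms? Here you find a C5-O3 distance of 2.24 Å. The forecast of 2.25 Å for C5-O3 is 0.01 Å longer than the calculated value and counts as a hit.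

Lengths are one measure, and bond orders are another. In the calculation, the bond order of C4-C8 at the transition state, 0.64, is larger than that of C5-O3, 0.22. The other two bonds of the ring have a bond order of 1.10 for C4-C5 at the transition state and a bond order of 1.21 for C8-O3. How far has each new bond come, counted as a share of its whole change? You can read that C4-C8 has made 68% of its change in bond order, and that C5-O3 has made 25% of its change in bond order. Put the two shares side by side: on average the two forming bonds stand at 47% of their change in bond order. Where does that place the saddle point between the two sides? As to its position, the blind forecast that the transition state would be late does not hold: this is a central transition state.

That leaves the energies, and I take the product side to begin with. The step comes with a reaction energy of 8.6 kcal/mol. For the way back, the ring faces a 34.7 kcal/mol reverse barrier above the product. And how high is the climb in the forward direction? The computed answer is a barrier of 43.3 kcal/mol above the separate reactants. Set against this figure, the blind forecast of 33.0 kcal/mol for the barrier lies 10.3 kcal/mol under the calculated value.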